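`CC(=O)/[N:6]=[C:5](\[S-])[NH2+:2]c1ccc(C#N)cc1.[OH2:1]`

H2-O1 and N6-H1 have to be made, and H2-N2 and O1-H1 have to be broken, in `CC(=O)/[N:6]=[C:5](\[S-])[NH2+:2]c1ccc(C#N)cc1.[OH2:1]>>CC(=O)[NH:6][C:5](=S)[NH:2]c1ccc(C#N)cc1.[OH2:1]`. As drawn, from left to right, this step is a proton transfer step of an addition of a nitrogen nucleophile to a heterocumulene (the proton moves in the zwitterion over one relay molecule). Trust the drawing as far as it goes and no further. On the left, N2 carries the positive charge, H2 and the benzene ring with the cyano group; the sulfur on C5 carries the negative charge; and N6 bears the acetyl group and a double bond to C5. On the right, both charges are gone: N2 has lost H2, N6 holds the former H1, and the sulfur is doubly bound to C5. N6-C5 drops to a single bond. O1 enters with H1 and leaves with H2, and the molecule it belongs to is water on both sides of the arrow. H2 and H1 are different atoms, and the labels alone keep them apart. A drawing of this kind gives neither distances nor heights, and a sceptic asks for both.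

Energies are given in electronic energy at B3LYP-D3(BJ)/ma-def2-SVP (with p functions on hydrogen) in a conductor-like polarizable continuum model of water, unless something else is named, and a barrier is counted from the complex of the two partners; the geometries were optimised in that medium too. Charges are IAO charges and bond orders are Wiberg bond orders in the IAO basis.

Where do H2 and H1 stand among N2, O1 and N6? 25% into the stretch of the path in which the bonds change, the electronic energy at B3LYP-D3(BJ)/ma-def2-SVP (with p functions on hydrogen) in a conductor-like polarizable continuum model of water stands at 4.1 kcal/mol above the complex of the two partners; H2-O1 is 1.47 Å long (bond order 0.22), N6-H1 is 1.68 Å long (0.16), H2-N2 is 1.09 Å long (0.65), O1-H1 is 1.00 Å long (0.70).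

Now the saddle point: where does the transition state lie? The transition state lies at 39% of the stretch of the path in which the bonds change. And how high is it? The calculation gives a 7.9 kcal/mol barrier in electronic energy above the complex of the two partners at B3LYP-D3(BJ)/ma-def2-SVP (with p functions on hydrogen) in a conductor-like polarizable continuum model of water. Beside it stands an 11.1 kcal/mol barrier in electronic energy above the complex of the two partners at ωB97M-V/def2-TZVP//B3LYP-D3(BJ)/ma-def2-SVP (with p functions on hydrogen) in a conductor-like polarizable continuum model of water.

Two bonds are breaking here, and the labels invite a test. Of H2-N2 and O1-H1, which has come further at that saddle? H2-N2 is further along than O1-H1 at the transition state.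

And H1 itself, caught between O1 and N6: do N6-H1 and O1-H1 change one after the other, or together? Along the path N6-H1 and O1-H1 change together.

What, then, do H2-O1 and N6-H1 look like a stretch further on? 49% into the stretch of the path in which the bonds change, the electronic energy at B3LYP-D3(BJ)/ma-def2-SVP (with p functions on hydrogen) in a conductor-like polarizable continuum model of water stands at 5.9 kcal/mol above the complex of the two partners; H2-O1 is 1.03 Å long (bond order 0.65), N6-H1 is 1.38 Å long (0.42), H2-N2 is 1.59 Å long (0.20), O1-H1 is 1.19 Å long (0.45).

At 49% of that stretch the path is not yet at its end: the energy there lies 28.8 kcal/mol above the minimum at the product end of the path. The step as a whole shows a reaction energy of -22.9 kcal/mol in electronic energy between the minima at the two ends of the path at B3LYP-D3(BJ)/ma-def2-SVP (with p functions on hydrogen) in a conductor-like polarizable continuum model of water.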